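How high is the barrier when one ring turns past another? I want that figure for each molecule here, and I want to know how the barriers rank. A neural network potential named OrbMol v2 yielded energies and coordinates. I start with the drawings, and I take them one at a time.

The first is compound P: `Cc1ccc2cc[cH:2][c:6](-[n:8]3[c:1]([CH3:4])nn[c:5]3SCC(=O)Nc3ccc(S(N)(=O)=O)cc3Cl)[c:3]2n1`. I find a triazole ring joined through N8 to C6 of a methylquinoline, and N8-C6 is the bond that turns. Of the four atoms beside the axis of compound P, C5 bears a sulfur substituent, C1 bears a methyl group, C2 bears a hydrogen and C3 belongs to a fused ring. An amide arm hangs from that sulfur and ends in a chlorine-bearing benzene ring.

The second is compound Q: `OC[C@H]1O[C@H](n2cn[c:11]3c2nc[n:14][c:10]3-[c:9]2[cH:12]ccc[c:15]2[CH3:13])[C@H](O)[C@@H]1O`. A benzene ring joins a purine through C9-C10, and a sugar ring sits on a nitrogen at the far end of the purine. Around C9-C10 of compound Q, C15 bears a methyl group, C12 bears a hydrogen, C11 belongs to a fused ring and N14 is bare.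

The third is compound R: `Cc1c2[c:23]([n:20](-[c:19]3[cH:16]ccc[c:21]3C)[n:22]1)[CH2:17]C(C)(C)CC2=O`. A benzene ring joins a pyrazole through N20-C19. The pyrazole shares an edge with a carbon ring that carries a ketone and has methyl groups on one carbon. Of the four atoms beside the axis of compound R, C21 bears a methyl group, C16 bears a hydrogen, C23 belongs to a fused ring and N22 is bare.

Each shows a biaryl-type turn through the plane. Every bond stays in place, and the start and the end are drawn alike. Which atoms face each other as the rings line up?

I begin with the triazole axis. At the transition state C1 of compound P faces C2 and C5 faces C3. Where C1 of compound P passes C2, H4···H2 closes to 1.89 Å at the saddle. At the saddle point the twist about N8-C6 of compound P comes to 6°; it is about 80° before the turn and about 70° after the turn.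

I go on to the purine axis. In the flat form of compound Q C15 lines up with N14, and C12 with C11. At the saddle point, where C15 of compound Q meets N14, H13···N14 is down to 2.53 Å. The twist of one ring against the other of compound Q reads 0° in the transition state, against about 40° before the turn and about 40° after the turn.

The pyrazole axis comes last. At the saddle point C23 of compound R faces C16 and N22 faces C21. On the edge where C23 of compound R faces C16, the closest contact at the transition state is H17···H16 at 1.81 Å. The twist of one ring against the other of compound R goes from about 60° before the turn to 8° in the transition structure and to about 70° after the turn.

Now I turn to the energies, in the same order as the drawings. Energies are gas-phase electronic energy, counted from the starting form. I read off a barrier of 22.6 kcal/mol for compound P. A single starting conformer stands behind each barrier. I write down a 2.1 kcal/mol barrier for compound Q. I then write down a saddle point 9.3 kcal/mol above the start for compound R.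

I check where each turn ends. The step of compound P ends 1.8 kcal/mol above its start. End minus start of compound Q comes to 0.0 kcal/mol, and the two count as level. The end minus the start of compound R comes to 0.3 kcal/mol, and the two count as level.

I keep a note on where these figures come from. The potential imitates ωB97M-V/def2-TZVPD. I note the extent of the search as well. Each molecule has a single computed saddle point here, and others may exist.

Now I line the barriers up. Ranked by rising barrier: compound Q, compound R, compound P. I read that order with the drawings beside me, each with its own rings and arms. These are different molecules, so a gap in barrier need not come from the axis alone.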